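How far can the median barrier of a class stand in for the barrier of one of its members? Here is a case to try it on, taken from the drawings onward.

The two partners are `C=[CH:7][NH2:8]` and `N/[CH:1]=[CH:6]\O`, and the product is `C=[CH:7][C@H:6](O)[CH:1](N)[NH2:8]`. In the enamine partner, C7 carries the amino nitrogen N8 and is doubly bonded to a terminal methylene carbon. In the other partner, C1 carries an amino group and C6 a hydroxyl group, and the two carbons are joined by a double bond. In the product the vinyl group sits on C6, and N8 has moved to C1, which now holds two amino groups. So two bonds form and one breaks. C6-C7 forms and C1-N8 forms. N8-C7 breaks. C6-C1 drops to a single bond. The four reacting atoms C1, C6, C7 and N8 make up a ring of four atoms at the transition state. In plain words, the vinyl carbon and its nitrogen add across the double bond of the other partner and part from one another as they do.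

What makes such a step a member of a class, and over which reactions is that class counted?

The class is defined by the bonds that form, break and change their bond order (C6-C7 and C1-N8 form, N8-C7 breaks, and C6-C1 changes its bond order), by two reactant molecules and by the RGD1 data set, computed anew at B3LYP-D3(BJ)/def2-SVP; nothing else is shared by rule. The numbers of the class are counted over 47 of the reactions of this class from the RGD1 data set that we have computed anew, each with a path of our own that joins its two ends.

Before the energies, the convention: unless something else is named, an energy here is an electronic energy at ωB97M-V/def2-TZVP on geometries from B3LYP-D3(BJ)/def2-SVP in the gas phase, and a barrier is counted from the complex of the two partners. Counted that way, the anchor is a median barrier of the class of 56.5 kcal/mol in electronic energy above the complex of the two partners. A median says where the middle of the set lies. What does it say for this pair of partners? For this reaction, the class card's estimate of 56.4 kcal/mol for the barrier in electronic energy above the complex of the two partners at ωB97M-V/def2-TZVP//B3LYP-D3(BJ)/def2-SVP in the gas phase, made without this reaction, came out 6.4 kcal/mol too low. How well does this way of estimating do over the set itself? The count gives a mean absolute error of 7.3 kcal/mol for the card's own estimate of the barrier in electronic energy (the median of the other members), each member left out in turn.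

Now to the reaction's own energies. The saddle point found for this pair stands at a barrier of 62.8 kcal/mol in electronic energy above the complex of the two partners at ωB97M-V/def2-TZVP//B3LYP-D3(BJ)/def2-SVP in the gas phase. Across the whole path the calculation has a reaction energy of -17.7 kcal/mol in electronic energy between the minima at the two ends of the path at ωB97M-V/def2-TZVP//B3LYP-D3(BJ)/def2-SVP in the gas phase, and beside it the set has a median reaction energy of the class of -6.9 kcal/mol in electronic energy.

What remains is the geometry of the four-atom ring. How long are the three bonds at the transition states of the set? The card has a median C6-C7 length of 1.78 Å at the transition states of the class, a median C1-N8 length of 2.02 Å and a median N8-C7 length of 1.54 Å. The optimised saddle point of this reaction shows 1.60 Å for C6-C7 and 1.96 Å for C1-N8 and 1.57 Å for N8-C7 at the transition state. How do the card's estimates compare bond by bond? For the new carbon-carbon bond, the class card's estimate of 1.80 Å for C6-C7 at the transition state, made without this reaction, came out 0.20 Å too long. For the new bond to nitrogen, the class card's estimate of 2.02 Å for C1-N8 at the transition state, made without this reaction, came out 0.06 Å too long. For the bond that breaks, the class card's estimate of 1.54 Å for N8-C7 at the transition state, made without this reaction, came out 0.03 Å too short.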